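Start with what you can read off the drawing of this step: `N/[N:1]=[C:6](\O)C[NH:3][CH3:5]>>N[N:1]([C@@:6]1(O)C[NH:3]1)[CH3:5]`. The steps of its class are taken from two public data sets and computed anew: those in which the same pattern of bonds between the same elements forms, breaks and changes in order.

Which groups sit on the reacting atoms of `[CH3:5][NH:3]C/[C:6](O)=[N:1]/N`? C6 carries a hydroxyl group and a methylene carbon, and a double bond joins it to N1. N1 carries an amino group, and this group plays no part in the bond changes. What stands next to C6? That same methylene carbon, which links C6 to N3. N3 is an amine nitrogen with one hydrogen, and it holds the methyl group whose carbon is C5. C5 has N3 as its one neighbour among the heavy atoms.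

Now compare the two ends. Count the atoms of `[CH3:5][N:1](N)[C@@:6]1(O)C[NH:3]1` and you find the same atoms as in the reactant: the two structures are isomers. Which bonds must change, then? You can name four of them. N3-C6 forms. C5-N3 breaks, and C5-N1 forms, which moves the methyl group from one nitrogen to another. C6-N1 drops to a single bond. No bond to hydrogen appears on the list of changes.

What does the saddle point look like? There the reacting atoms N1, C6, N3 and C5 form a ring of four atoms.

And what is new in the product? It holds a three-membered ring, made of C6, N3 and the methylene carbon. C6 now bears the hydroxyl group and N1 besides its two ring neighbours, and it is drawn as a stereocentre. N1 bears the methyl group, the amino group and C6. N3 bears its hydrogen and the two ring carbons.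

Both barriers are electronic energies in the gas phase, counted from the minimum at the reactant end of the path, on geometries from B3LYP-D3(BJ)/def2-SVP. From B3LYP/def2-SVP to B3LYP-D3(BJ)/def2-SVP this step's barrier goes from 93.0 kcal/mol to 92.1 kcal/mol: by -0.9 kcal/mol. The class's own record, 101 steps computed alike: a median move of -0.6 kcal/mol, eight of ten from -1.7 kcal/mol to +0.2 kcal/mol: this step lies inside that span. A next step of this class computed alike: its barrier at B3LYP/def2-SVP plus the class's median, give or take 1.1 kcal/mol, is what to expect at B3LYP-D3(BJ)/def2-SVP: it held in eight of ten or more of these steps. For this step the sum is 92.4 kcal/mol and the barrier at B3LYP-D3(BJ)/def2-SVP 92.1 kcal/mol: 0.3 kcal/mol apart, within the allowance; with nothing added the two barriers lie 0.9 kcal/mol apart; this step is one of the 101 steps counted.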